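The forecaster could see no energy and no length from the calculation; all it had was the drawing and the list of bonds that change. The step as drawn is `N(C(N(C(C)(C)CCC[C@](O)([C@H]1CCC(C)=CC1)C)[C:2](=[O:6])[O:1][C:7](C)(C)[CH3:3])=S)/N=C\c1cc(ccc1)Cl>>c1(Cl)cc(/C=N\NC(=S)N(C(C)(CCC[C@]([C@@H]2CC=C(CC2)C)(C)O)C)[C:2]([OH:6])=[O:1])ccc1.C[C:7](=[CH2:3])C`. As drawn, the step is a loss of isobutene from a tert-butyl carbamate.

On the left, C2 is the carbamate carbon, with a double bond to O6 and a single bond to O1. O1 is joined to the tertiary carbon C7, and C3 is a methyl carbon on C7 that carries H3. The carbamate nitrogen also bears a thiocarbonyl group. On the right, O6 carries the former H3, and isobutene has left. O6-H3 forms, while O1-C7 and C3-H3 break. C2-O6 becomes a single bond, and C2-O1 and C7-C3 each rise to a double bond.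

The forecaster reasoned that the tertiary centre C7 would stabilise positive charge well. It expected a transition state with an ion-pair flavour. It pictured a cation-like fragment held against a carbamate-like anion. The forecaster concluded that such a late heterolysis should leave O1-C7 very long at the saddle point. The forecaster reasoned that the cation-like carbon would make its neighbouring hydrogen acidic and that the carbonyl oxygen would be a fairly basic acceptor. It expected H3 to be only partly transferred and C3-H3 to be stretched only moderately.

For the energy, the forecaster reasoned from simple tert-butyl esters in the gas phase. The forecaster argued that the nitrogen would behave like an imide nitrogen because its lone pair would be shared with the thiocarbonyl group. It reasoned that this would make the departing unit a better leaving group and that the barrier should sit somewhat below that of those esters. The forecaster thought that the gas phase would offer the separated charges no stabilisation.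

Now the energy. The origin of energies and coordinates is the neural network potential OrbMol v2. The potential approximates ωB97M-V in def2-TZVPD. A small network trained on like steps at the potential's target DFT level corrected each electronic energy. Gas-phase electronic energy is meant, measured from the path's first minimum. The computation finds a barrier that comes to 40.5 kcal/mol. The blind guess of 36.0 kcal/mol for the barrier lies 4.5 kcal/mol under the calculated value. Next comes an energy change of 11.3 kcal/mol between the path's two minima, the products staying together as one complex. One starting conformer underlies the barrier.

Now the saddle point itself. GFN2-xTB supplied the bond orders, of Wiberg's kind. Among the bonds that form or break, the optimised structure has O6-H3 with a bond order of 0.26 at the transition state, O1-C7 with a bond order of 0.15 and C3-H3 with a bond order of 0.55. Around them stand C2-O6 with a bond order of 1.41, C2-O1 with a bond order of 1.45 and C7-C3 with a bond order of 1.37.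

The lengths tell the same molecule in ångströms. The oxygen that receives the hydrogen shows an O6-H3 separation of 1.44 Å at the transition state and O6-H3 at 0.98 Å at the product end. For the breaking carbon-oxygen bond, the calculation sets O1-C7 at 1.46 Å at the path's start beside an O1-C7 length of 2.26 Å in the transition structure. The forecast of 2.40 Å for O1-C7 is 0.14 Å longer than the calculated value. The bond that H3 leaves appears with C3-H3 measuring 1.09 Å at the start of the path beside a C3-H3 length of 1.24 Å in the transition state. The forecast of 1.30 Å for C3-H3 is 0.06 Å longer than the calculated value. Electronic energies contain no zero-point energy, and a hydrogen moves in this step. Not drawn is a hydrogen bond at the saddle point and at the end, from a hydrogen on nitrogen to O1.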